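Here is the step: `[Au+:5]<-1(<-[C:1](C)#[C:4]1c1c([NH2:2])ccc(CNc2nc(C#N)cnc2C#N)c1)<-[C:3]1N(C(C)=C(C)N1C)C>>[Au:5](<-[C:3]1N(C)C(C)=C(N1C)C)[C:4]1c2c(ccc(c2)CNc2nc(C#N)cnc2C#N)[NH2+:2][C:1]=1C`. The source of energies and structures is OrbMol v2, a neural network potential. Start at the far end of the drawing, at the pyrazine ring with its nitrile groups, and walk through the amine link and the methylene to the benzene ring. That ring carries N2 as an amino group, and the neighbouring ring carbon bears the alkyne, with C4 bonded to the ring and C1 bonded to a methyl group. Both alkyne carbons, C4 and C1, are held side-on by the metal. At the start Au5 bears a tetramethyl imidazolylidene carbene. The step is the closure of a five-membered ring by a neighbouring heteroatom on a gold-bound alkyne. As drawn, C1-N2 forms, and Au5-C1 breaks.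

The forecaster was given the structures, the type of step, the method and a remark on the start, and no number. The forecaster saw the alkyne held side-on with the strongly donating carbene C3 opposite it, and reasoned that this donor softened the cationic gold somewhat while leaving C1 electrophilic enough. It pictured the gold slipping toward C4 as the ring closed, ending as a firmly sigma-bound vinyl gold opposite the carbene. It judged N2 a tempered nucleophile, an aniline nitrogen sharing its lone pair with the ring and forced into a demanding endo closure that bent the alkyne within the forming ring. It gave the methyl on C1 a little hindrance and some help with positive character there, and it set the dicyanopyrazine arm aside as too far off to do more than trim the donor strength of N2 through the benzylic link. It noted that nothing in the gas phase stabilised the localised ammonium charge, yet that charge stayed within a single cation, with no separation penalty. It settled on a moderate barrier and a step mildly downhill in electronic energy, with a carbon-nitrogen sigma bond and a carbon-gold sigma bond replacing a pi bond, offset by the lost aniline conjugation and the positive nitrogen. It placed the saddle fairly early to central, with N2 well on its way to C1 and Au5-C1 stretched well beyond its starting length.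

OrbMol v2 aims to copy ωB97M-V/def2-TZVPD, and a small network trained at that level on similar steps corrected its electronic energies. The system holds a single positive charge, with no counterion. Gas-phase electronic energy is meant, counted from the starting form. The step takes a climb of 16.3 kcal/mol to the saddle point. One starting conformer lies behind the barrier. For the barrier the forecast stood at 15.0 kcal/mol, 1.3 kcal/mol too low. The profile also carries 19.3 kcal/mol for the reverse step. Counted from the start, the final form is 3.0 kcal/mol lower. Zero-point energy is left out of the electronic energies. The guess for end minus start, -7.0 kcal/mol, came out 4.0 kcal/mol too low.

Follow the gold first. At the saddle point Au5-C4 stands at 2.09 Å; it is 2.25 Å in the reactant form and 2.05 Å in the product form. C4-C1 measures 1.26 Å at the transition state, against 1.23 Å in the reactant form and 1.33 Å in the product form. The angle Au5-C4-C1 moves from 74° through 114° in the transition structure to 136°. The angle C3-Au5-C4 is 168° both at the transition state and in the product form. Now the ring closure itself. C1-N2 runs from 2.32 Å in the transition state to 1.53 Å in the product form. The guess of 1.98 Å for C1-N2 in the transition state proved 0.34 Å too short. Au5-C1 comes to 2.85 Å in the transition structure, against 2.25 Å in the reactant form and 3.15 Å in the product form. On Au5-C1 at the saddle the forecaster said 2.72 Å, which is 0.13 Å too short.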